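We begin at the reactant end of the path, where the two partners stand as drawn: `c1ccc([C:1]#[N+:2][S-:7])cc1.C[C:4](c1ccoc1)=[CH2:8]>>C[C@:4]1(c2ccoc2)[S:7][N:2]=[C:1](c2ccccc2)[CH2:8]1`. Let us read the board from the left. In `[S-:7][N+:2]#[C:1]c1ccccc1`, C1 carries a phenyl ring and a triple bond to N2. N2 bears the formal positive charge and is bonded to S7, which bears the formal negative charge. In `[CH2:8]=[C:4](C)c1ccoc1`, a double bond joins C4 to C8. C8 is a methylene end, and C4 carries a methyl group and a furan ring.

The step drawn here, read from left to right, is a 1,3-dipolar cycloaddition of a nitrile sulfide to an alkene.

Two bonds form on the board. C1-C8 joins the carbon with the phenyl ring to the methylene end, and S7-C4 joins the sulfur to the carbon with the methyl group and the furan ring. C8-C4 drops to a single bond. C1-N2 is drawn triple on the left and double on the right. The drawn product holds a five-membered ring of three carbons, one nitrogen and one sulfur, and it carries no formal charges. In that product C8 is a ring methylene between C1 and C4, and C4 keeps its methyl group and its furan ring. C1 keeps its phenyl ring. Neither the phenyl ring nor the furan ring holds a bond that the drawing changes.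

We need two conventions on the board now. Unless something else is named, an energy here is an electronic energy at B3LYP-D3(BJ)/def2-SVP in the gas phase and a barrier is counted from the complex of the two partners. Likewise, the bond orders are of Wiberg's kind, in the IAO basis and the charges are IAO charges.

Let us stop at C1-C8 and S7-C4 on the way up: at 26% of the stretch of the path in which the bonds change, the electronic energy at B3LYP-D3(BJ)/def2-SVP in the gas phase is 16.0 kcal/mol above the complex of the two partners, with C1-C8 at 2.25 Å (bond order 0.26), S7-C4 at 2.97 Å (0.15).

Where does the transition state lie? The transition state comes at 29% of the stretch of the path in which the bonds change.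

How high does the transition state stand? The calculation finds a barrier of 16.1 kcal/mol above the complex of the two partners, in electronic energy at B3LYP-D3(BJ)/def2-SVP in the gas phase. Beside it we write a barrier of 20.0 kcal/mol above the complex of the two partners, in electronic energy at ωB97M-V/def2-TZVP//B3LYP-D3(BJ)/def2-SVP in the gas phase.

How far have the two forming bonds come at the transition state? At the transition state the two forming bonds stand, on average, at 25% of their change in bond order; under 40% counts as early and over 60% as late, so it is early; the per cent of the stretch measures something else, the place on the way.

Along the path the bonds change in one stage.

Then we read C1-C8 and S7-C4 once more: at 76% of the stretch of the path in which the bonds change, the electronic energy at B3LYP-D3(BJ)/def2-SVP in the gas phase is 10.9 kcal/mol below the complex of the two partners, with C1-C8 at 1.57 Å (bond order 0.94), S7-C4 at 2.44 Å (0.64).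

Note that the point at 76% of that stretch is not the path's end: its energy stands 18.7 kcal/mol above the minimum at the product end of the path. For the step as a whole we have a reaction energy that comes to -29.6 kcal/mol between the minima at the two ends of the path, in electronic energy at B3LYP-D3(BJ)/def2-SVP in the gas phase. On the same geometries the more reliable ωB97M-V/def2-TZVP gives this step a reaction energy of -39.3 kcal/mol.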